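In `CC(=O)c1ccc([C:7]#[CH:1])cc1.C[S:2][OH:4]>>CC(=O)c1ccc(/[CH:7]=[CH:1]/[S@@:2](C)=[O:4])cc1`, C7-H4 and C1-S2 have to be made and O4-H4 has to be broken.

The step drawn here, read from left to right, is a syn addition of a sulfenic acid to an alkyne over five centres, giving the vinyl sulfoxide.

Which molecule brings the carbon atoms? The alkyne is a benzene ring with an acetyl group and, para to it, an ethynyl group. C7 is the alkyne carbon bonded to the ring, and C1 is the end carbon, which carries one hydrogen.

Which molecule brings the other atoms? In the sulfenic acid, S2 carries a methyl group and O4, and O4 carries H4.

Where does each reacting atom end up? H4 passes from O4 to C7. In the product, C7 bears the ring and the former H4, and C1 bears S2 and one hydrogen. C7 and C1 are joined by a double bond in place of the triple bond of the alkyne, with the ring and S2 drawn on opposite sides of it. S2 bears the methyl group, C1 and a doubly bonded O4, and it is drawn as a stereocentre.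

The barriers told here are electronic energies, all at B3LYP-D3(BJ)/def2-SVP; each barrier stands above the separated molecules; the structures are the gas-phase ones throughout, and a solvent model is laid on them in single-point calculations.

The barrier of this step is 9.2 kcal/mol in the gas phase, 10.6 kcal/mol in a conductor-like polarizable continuum model of toluene, a shift of +1.4 kcal/mol with the change of medium.

Across the 338 steps counted in this class, a median shift of +1.8 kcal/mol is found, and a span of +1.4 kcal/mol to +2.1 kcal/mol for eight of ten; this step, itself counted, lies at the lower edge of that span.

For a further step that belongs to this class, to get the barrier in the conductor-like model of toluene, add 1.8 kcal/mol to the one in the gas phase, plus or minus 0.4 kcal/mol (so far does the span reach from its median); such a margin leaves the continuum model's own error aside.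

This step's barrier by the rule is 9.2 kcal/mol plus 1.8 kcal/mol, which is 11.0 kcal/mol, beside 10.6 kcal/mol computed in the conductor-like model of toluene, a distance of 0.4 kcal/mol, inside the margin; with nothing added the gap would be 1.4 kcal/mol.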